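Which molecules stand on the two sides of this step, and which bonds between which labelled atoms are gone or new on the product side? In the reaction `C[C:7]1=[CH:9][CH2:2][S:3](=O)(=O)[CH2:8][CH:10]=[C:6]1c1cccc(F)c1>>C/[C:7]([CH:9]=[CH2:2])=[C:6](\c1cccc(F)c1)[CH:10]=[CH2:8].O=[S:3]=O`, S3 carries two oxygen atoms and stands between two methylene carbons, C2 and C8. Next to C2 stands C9 and next to C8 stands C10, and each of these two carbons bears one hydrogen atom. C9 is double-bonded to C7, which bears a methyl group, and C10 is double-bonded to C6, which bears a phenyl ring with one fluorine atom meta to the point of attachment.

The step drawn here, read from left to right, is a cheletropic loss of sulfur dioxide from a 2,7-dihydrothiepine 1,1-dioxide to a hexa-1,3,5-triene whose middle double bond is cis along the chain. In the triene that forms, the chain runs cis through the middle double bond, so the two other groups on that bond, one of them a methyl group, stand cis to each other; whether the bond is labelled E or Z depends only on the priority ranks of its groups.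

The reactant `C[C:7]1=[CH:9][CH2:2][S:3](=O)(=O)[CH2:8][CH:10]=[C:6]1c1cccc(F)c1` is a single molecule with a seven-membered ring of six carbon atoms and one sulfur atom. On the product side stand two separate molecules: the open-chain triene `[CH2:2]=[CH:9]/[C:7](C)=[C:6](\[CH:10]=[CH2:8])c1cccc(F)c1` and sulfur dioxide `O=[S:3]=O`, with S3 as its sulfur atom. C2-S3 breaks and C8-S3 breaks, and the ring is open. C2-C9 rises to a double bond, C7-C6 rises to a double bond and C10-C8 rises to a double bond. C9-C7 drops to a single bond and C6-C10 drops to a single bond. C2 and C8 are the two chain ends of the triene.

One set of geometries, optimised at B3LYP-D3(BJ)/def2-SVP, serves both levels; the comparison is of electronic energies in the gas phase; reaction energies are differences between the separate, relaxed molecules of the two sides. This step's reaction energy is 7.9 kcal/mol at B3LYP/def2-SVP and 16.5 kcal/mol at B3LYP-D3(BJ)/def2-SVP: the reaction energy shifts by +8.6 kcal/mol. Among the 137 steps counted for this class, the shift has its median at +8.9 kcal/mol; +8.4 kcal/mol to +9.9 kcal/mol holds eight of ten; this step, one of those counted, lies inside that span. For a further step in this class, its reaction energy at B3LYP/def2-SVP plus 8.9 kcal/mol stands for the one at B3LYP-D3(BJ)/def2-SVP, usually to within 1.0 kcal/mol (how far that span reaches from its median); the margin tells how well the one level can stand in for the other in this class, not how accurate either is. For this step the rule yields 7.9 kcal/mol plus 8.9 kcal/mol, that is 16.8 kcal/mol; at B3LYP-D3(BJ)/def2-SVP the calculation gives 16.5 kcal/mol; the difference, 0.3 kcal/mol, is inside the margin.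

How often such an estimate holds was counted on some computed cases of the class; for further cases it may hold less often.

B3LYP-D3(BJ)/def2-SVP puts this step's reaction energy too low: on the same geometries ωB97M-V/def2-TZVP gives +24.0 kcal/mol.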